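`Brc1ccc([C:8]2=[CH:1][CH2:3][N:2]=[N:6][CH2:4]2)cc1`

Two bonds have to break: C3-N2 and C4-N6. I write down the rest. C3-C1 rises to a double bond. C8-C4 rises to a double bond. C1-C8 drops to a single bond. N6-N2 ends as the triple bond of the nitrogen molecule.

Now the structures. The reactant `Brc1ccc([C:8]2=[CH:1][CH2:3][N:2]=[N:6][CH2:4]2)cc1` is a six-membered ring of C8, C1, C3, N2, N6 and C4, with a bromophenyl group on C8. The two nitrogen atoms leave as `N#N`. The four carbon atoms C3, C1, C8 and C4 remain as the open chain of `[CH2:3]=[CH:1][C:8](=[CH2:4])c1ccc(Br)cc1`, and the bromophenyl group stays on C8.

That settles the bonds. Three questions are left. How high is the saddle point on the way from the ring to the products? What reaction energy belongs to the step? How far do these two numbers differ from level to level?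

The saddle point and the minima on both sides were optimised at B3LYP-D3(BJ)/def2-SVP, so I start there. What follows is electronic energy at B3LYP-D3(BJ)/def2-SVP in the gas phase wherever nothing else is named, with each barrier counted from the reactant at its lowest located minimum. The ring has to pass a barrier of 10.0 kcal/mol in electronic energy above the reactant at its lowest located minimum at B3LYP-D3(BJ)/def2-SVP in the gas phase. For the whole step I write down a reaction energy in electronic energy between the separate, relaxed molecules of the two sides at B3LYP-D3(BJ)/def2-SVP in the gas phase that comes to -29.7 kcal/mol.

I take one level at a time. Next I keep the optimised structures and change only one thing: the dispersion term goes. The step now shows a barrier of 10.1 kcal/mol in electronic energy above the reactant at its lowest located minimum at B3LYP/def2-SVP//B3LYP-D3(BJ)/def2-SVP in the gas phase. Its energy balance comes out as a reaction energy in electronic energy between the separate, relaxed molecules of the two sides at B3LYP/def2-SVP//B3LYP-D3(BJ)/def2-SVP in the gas phase that comes to -33.1 kcal/mol. At B3LYP-D3(BJ)/def2-SVP, in electronic energy, the D3(BJ) dispersion term moves the barrier, counted from the reactant at its lowest located minimum, by 0.1 kcal/mol, which counts as about the same.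

Then I turn to another functional and another basis set together, again as a single point on those structures. The ring now faces a barrier of 12.5 kcal/mol in electronic energy above the reactant at its lowest located minimum at PBE0-D3(BJ)/def2-TZVP//B3LYP-D3(BJ)/def2-SVP in the gas phase. For the step as a whole I note a reaction energy in electronic energy between the separate, relaxed molecules of the two sides at PBE0-D3(BJ)/def2-TZVP//B3LYP-D3(BJ)/def2-SVP in the gas phase that comes to -26.0 kcal/mol. In electronic energy in the gas phase, the change from B3LYP-D3(BJ)/def2-SVP to PBE0-D3(BJ)/def2-TZVP//B3LYP-D3(BJ)/def2-SVP raises the barrier, counted from the reactant at its lowest located minimum, by 2.5 kcal/mol. Outside that comparison, ωB97M-V/def2-TZVP, which benchmarks usually find more accurate, gives this step a reaction energy of -35.5 kcal/mol on the same geometries.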